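`CC(C)(C)[C@@H:4]([CH:8]=[CH2:7])[S:5][C:1]#[N:6]>>CC(C)(C)/[CH:4]=[CH:8]\[CH2:7][N:6]=[C:1]=[S:5]`

`C[C@@H:4]([CH:8]=[CH2:7])[S:5][C:1]#[N:6]>>C/[CH:4]=[CH:8]\[CH2:7][N:6]=[C:1]=[S:5]`

Each of the two reactions drawn here, read from left to right, is a [3,3]-sigmatropic rearrangement of an allylic cyanate or thiocyanate to an isocyanate or isothiocyanate.

The reacting framework is the same in the tert-butyl member and the methyl member: C4 is a saturated carbon that carries one hydrogen, a thiocyanate group through S5, and a vinyl group made up of C8 and the terminal methylene carbon C7. Within the thiocyanate group, S5 is singly bonded to C1, and C1 is triply bonded to N6. In both reactions N6-C7 forms and S5-C4 breaks in the same step, and the reacting atoms C4, S5, C1, N6, C7 and C8 form a ring of six atoms at the transition state. C1-S5 rises to a double bond, C4-C8 rises to a double bond, C8-C7 drops to a single bond, and the triple bond N6-C1 becomes a double bond. The one group that differs is the remaining substituent on C4: a tert-butyl group in the tert-butyl member, a methyl group in the methyl member. This group stands directly on a reacting atom, C4, which loses its bond to S5. Each product is an allylic isothiocyanate, in which N6 is bonded to C7 and doubly bonded to C1, and C1 is doubly bonded to S5. The C4-C8 double bond carries the varied group on C4 and the methylene carbon C7 on C8, drawn cis.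

One set of geometries, from B3LYP-D3(BJ)/def2-SVP, serves both levels; both members' barriers are counted from the reactant at its lowest located minimum; electronic energy and the gas phase apply to every barrier here; no lower barrier is named where the two lie within 1.0 kcal/mol. At B3LYP-D3(BJ)/def2-SVP the barrier is 19.3 kcal/mol for the tert-butyl member and 17.7 kcal/mol for the methyl member, a gap of 1.6 kcal/mol with the methyl member as the lower. For the tert-butyl member the barrier at B3LYP-D3(BJ)/def2-TZVP is 20.1 kcal/mol, for the methyl member it is 18.3 kcal/mol, a gap of 1.8 kcal/mol with the methyl member as the lower. The tert-butyl member's barrier moves by +0.8 kcal/mol from B3LYP-D3(BJ)/def2-SVP to B3LYP-D3(BJ)/def2-TZVP, the methyl member's by +0.6 kcal/mol: the gap (the methyl member's barrier less the tert-butyl member's) goes from -1.6 kcal/mol to -1.8 kcal/mol and so moves by 0.2 kcal/mol. Over 206 counted pairs, made of 148 reactions of this class, the same change of level moves a barrier by 2.0 kcal/mol in the median and a pair's gap by 0.4 kcal/mol, sizes without sign; eight of ten gaps move by 0.7 kcal/mol or less; counted over the 141 pairs whose gap is called at B3LYP-D3(BJ)/def2-SVP: the same order at B3LYP-D3(BJ)/def2-TZVP in 134, the other order in none, too close to call in 7; this pair is among those counted. If a further pair of this class is in question, carry the gap over from B3LYP-D3(BJ)/def2-SVP to B3LYP-D3(BJ)/def2-TZVP unchanged and allow 0.7 kcal/mol, which covers eight cases of ten; a single barrier is another matter: its median move, 2.0 kcal/mol, is at least twice the gap's, 0.4 kcal/mol; the 0.7 kcal/mol comes from the spread of the gaps' moves and says nothing of the error of either level. For this pair the gap's move is 0.2 kcal/mol: within the 0.7 kcal/mol that covers eight cases of ten; and the order stands: the lower barrier is the methyl member's at B3LYP-D3(BJ)/def2-SVP and at B3LYP-D3(BJ)/def2-TZVP.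

How often such an estimate holds was counted on some computed cases of the class; for further cases it may hold less often.

With the geometries unchanged, a better level, ωB97M-V/def2-TZVP, gives barriers of 28.7 kcal/mol for the tert-butyl member and 26.5 kcal/mol for the methyl member.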